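`F[B-:1](F)([CH2:4][CH:9]=[CH2:6])[N+:2](CC1CC1)=[CH2:5]`

Ring first: at the saddle point the reacting atoms B1, N2, C5, C6, C9 and C4 form a ring of six atoms, a chair. The step as drawn: `F[B-:1](F)([CH2:4][CH:9]=[CH2:6])[N+:2](CC1CC1)=[CH2:5]>>F[B:1](F)[N:2](CC1CC1)[CH2:5][CH2:6][CH:9]=[CH2:4]`. The step drawn here, read from left to right, is a transfer of the allyl group from boron to the imine carbon within the adduct of an allylborane with an imine, over a ring of six, giving an aminoborane.

Reactant, piece by piece. B1 carries a formal negative charge and has four neighbours: two fluorines, N2, and C4, the methylene end of the allyl group. C4 is bonded to C9, and C9 is doubly bonded to the terminal carbon C6. N2 carries the formal positive charge. It is bonded to B1, to a cyclopropylmethyl group, and doubly to C5, a methylene carbon, which is the imine carbon here.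

Bond changes: C6-C5 forms, joining the terminal alkene carbon of the allyl group to the imine carbon. C4-B1 breaks. C6-C9 drops to a single bond, C9-C4 rises to a double bond, and N2-C5 drops to a single bond.

New in the product: a butenyl chain on N2, ending in the double bond at C4; B1 is three-coordinate, with two fluorines and N2; neither B1 nor N2 has a formal charge.

Measured from the reactant at its lowest located minimum, the two barriers share one level, B3LYP-D3(BJ)/def2-SVP, which also gave geometries and harmonic frequencies; the gas counts as ideal, 1 atm, 298.15 K; in this class one molecule passes through the saddle point. To the electronic barrier are added the changes in zero-point energy and thermal enthalpy and the entropy term, which is minus the temperature times the change in entropy. The electronic barrier of this step, 5.6 kcal/mol, becomes 7.2 kcal/mol in free energy: the correction amounts to +1.6 kcal/mol. Counted over 192 of the class's steps, the correction has a median of +1.6 kcal/mol; the middle four fifths reach from +1.0 kcal/mol to +2.4 kcal/mol; the step told here lies inside that range. Add 1.6 kcal/mol to a further step's electronic barrier to estimate its barrier in free energy; of the class's counted steps at least four in five lay within the margin, 0.8 kcal/mol. Here: 5.6 kcal/mol plus 1.6 kcal/mol makes 7.2 kcal/mol, against 7.2 kcal/mol computed: 0.0 kcal/mol apart, inside the margin.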